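`Cl/[CH:7]=[CH:3]\[CH:9]=[CH2:4].O=C1OC[CH:1]=[CH:8]1`

Six carbon atoms make up the ring in which the bonds change at the saddle point: C7, C3, C9 and C4 of the diene `C=C/C=C\Cl`, and C1 and C8 of the lactone `O=C1C=CCO1`. With labels the step is `Cl/[CH:7]=[CH:3]\[CH:9]=[CH2:4].O=C1OC[CH:1]=[CH:8]1>>O=C1OC[C@H:1]2[C@H:7](Cl)[CH:3]=[CH:9][CH2:4][C@@H:8]12`.

What do the drawn structures ask for? C4-C8 forms and C7-C1 forms, so the chain of the diene is tied at both ends to the ring alkene. C4-C9 drops to a single bond, C3-C7 drops to a single bond, and C8-C1 drops to a single bond. C9-C3 rises to a double bond. The chlorine stays on C7, and the product `O=C1OC[C@H:1]2[C@H:7](Cl)[CH:3]=[CH:9][CH2:4][C@@H:8]12` carries a new ring of six carbons joined to the lactone ring along C1 and C8. The transition state is the endo one.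

Where were the structures found? The saddle point and the minima on both sides were optimised at B3LYP-D3(BJ)/def2-SVP in the gas phase, and every other level named below is a single point on those structures. As a convention for what comes next, unless something else is named, an energy here is an electronic energy at B3LYP-D3(BJ)/def2-SVP in the gas phase, and a barrier is counted from the separated molecules.

How does the barrier of this step answer to a change of level? Keeping the name of the starting level but going to the other small basis and leaving out the correction term comes first: in electronic energy in the gas phase, the change from B3LYP-D3(BJ)/def2-SVP to B3LYP/6-31G(d)//B3LYP-D3(BJ)/def2-SVP raises the barrier, counted from the separated molecules, by 11.9 kcal/mol.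

What does the larger basis set do with everything else kept? Here in electronic energy in the gas phase, the change from B3LYP-D3(BJ)/def2-SVP to B3LYP-D3(BJ)/def2-TZVP//B3LYP-D3(BJ)/def2-SVP raises the barrier, counted from the separated molecules, by 4.7 kcal/mol.

And another level with the starting basis set? In that case in electronic energy in the gas phase, the change from B3LYP-D3(BJ)/def2-SVP to PBE0-D3(BJ)/def2-SVP//B3LYP-D3(BJ)/def2-SVP lowers the barrier, counted from the separated molecules, by 1.4 kcal/mol.

One level remains, with both parts of its name new. For it, in electronic energy in the gas phase, the change from B3LYP-D3(BJ)/def2-SVP to ωB97X-D/6-311+G(d,p)//B3LYP-D3(BJ)/def2-SVP raises the barrier, counted from the separated molecules, by 6.9 kcal/mol.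

How high, then, is the barrier itself at each of these levels? Taken in the same order, the barrier in electronic energy above the separated molecules in the gas phase, always with the saddle point and the minima on both sides as optimised at B3LYP-D3(BJ)/def2-SVP, comes to 17.7 kcal/mol at B3LYP-D3(BJ)/def2-SVP, 29.6 kcal/mol at B3LYP/6-31G(d), 22.4 kcal/mol at B3LYP-D3(BJ)/def2-TZVP, 16.4 kcal/mol at PBE0-D3(BJ)/def2-SVP and 24.6 kcal/mol at ωB97X-D/6-311+G(d,p).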